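In `CN(C)[C@:7](C)([CH2:3][CH:9]=[CH2:5])[CH:8]=[CH2:2]>>CN(C)/[C:7](C)=[CH:8]\[CH2:2][CH2:5][CH:9]=[CH2:3]`, C5-C2 forms. In the same step, C3-C7 breaks. The step drawn here, read from left to right, is a Cope rearrangement. The reactant is an open-chain tertiary amine built around C7, a stereocentre that carries four different groups: a dimethylamino group, a methyl group, a vinyl group made up of C8 and C2, and an allyl group made up of C3, C9 and C5. The reacting atoms lie in one chain, C2, C8, C7, C3, C9, C5, with a double bond at each end of it, one between C8 and C2 and one between C9 and C5. The bond that breaks, C3-C7, stands in the middle of this chain, and the bond that forms joins its two methylene ends, C2 and C5. C5-C9 drops to a single bond, and C8-C2 drops to a single bond. C9-C3 rises to a double bond, and C7-C8 rises to a double bond. At the saddle point the six reacting atoms form a ring of six atoms, with the shape of a boat. The dimethylamino and methyl groups take part in none of these bond changes. In the product, C7 is no longer a stereocentre: it bears the dimethylamino group and the methyl group and is double-bonded to C8, which bears C2 and one hydrogen. As drawn, the dimethylamino group and C2 stand on the same side of that double bond. The new bond links C2 and C5 as two methylene groups of an open chain, and C3 is now a methylene end double-bonded to C9. Electronic energies in the gas phase, barriers from the reactant at its lowest located minimum; both levels on geometries from B3LYP-D3(BJ)/def2-SVP. 38.0 kcal/mol at B3LYP/def2-SVP, 36.3 kcal/mol at B3LYP-D3(BJ)/def2-SVP: this step's barrier moves by -1.7 kcal/mol between the two. Eight of ten of the 506 steps of its class computed alike show a move between -5.0 kcal/mol and -1.6 kcal/mol, with a median of -2.6 kcal/mol: this step lies inside that span. For a next step of this class computed alike: add the class's median to the barrier at B3LYP/def2-SVP and allow for 2.4 kcal/mol: so near the sum came to the barrier at B3LYP-D3(BJ)/def2-SVP in eight of ten or more of these steps. For this step the sum is 35.4 kcal/mol and the barrier at B3LYP-D3(BJ)/def2-SVP 36.3 kcal/mol: 0.9 kcal/mol apart, within the allowance. On the same geometries the more reliable ωB97M-V/def2-TZVP puts this step's barrier about 11 kcal/mol higher than B3LYP-D3(BJ)/def2-SVP does, which would make it about 47 kcal/mol.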